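`[CH:4]#[N+:2][CH2-:5].CC(=O)OCC[C:9]#[CH:3]`

I need two new bonds, C4-C3 and C5-C9, in this reaction: `[CH:4]#[N+:2][CH2-:5].CC(=O)OCC[C:9]#[CH:3]>>CC(=O)OCC[C:9]1=[CH:3][CH:4]=[N:2][CH2:5]1`. The step drawn here, read from left to right, is a 1,3-dipolar cycloaddition of a nitrile ylide to an alkyne.

I take the left side atom by atom. In the nitrile ylide C4 carries one hydrogen and a triple bond to N2. N2 bears the positive charge. C5 is a methylene end on N2, and it bears the negative charge. So the ylide has its two carbon ends, C4 and C5, on either side of N2. In the alkyne, C3 is the terminal carbon with its hydrogen. C9 is the inner carbon, and it carries the side chain: two methylene groups, then the oxygen of the ester group. That ester group is drawn alike on both sides.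

Now the right side, `CC(=O)OCC[C:9]1=[CH:3][CH:4]=[N:2][CH2:5]1`. It holds a five-membered ring with one nitrogen. I walk round that ring: C9, C3, C4, N2, C5, and back to C9. C3-C9 is a triple bond on the left and a double bond on the right, and so is C4-N2. C3 and C4 each keep their hydrogen, and C5 keeps its two. The side chain stays on C9. So the pairing is settled: C4 goes to C3, and C5 goes to C9. No bond has to break outright.

Next I want the path, so I fix my terms. Unless something else is named, an energy here is an electronic energy at B3LYP-D3(BJ)/def2-SVP in the gas phase, and a barrier is counted from the complex of the two partners. By bond order is meant the Wiberg bond order in the IAO basis, by charge the IAO charge.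

Where along the stretch does the transition state lie? The transition state lies at 26% of the stretch of the path in which the bonds change. I check C4-C3 and C5-C9 at that spot: at 26% of the stretch of the path in which the bonds change the electronic energy at B3LYP-D3(BJ)/def2-SVP in the gas phase is 11.3 kcal/mol above the complex of the two partners, with C4-C3 at 2.43 Å (bond order 0.23), C5-C9 at 2.45 Å (0.21). Which of the two new bonds has come further there? C5-C9 and C4-C3 are about equally far along at the transition state. How far have the bond changes come at this saddle point? Judged by how far the bond changes have come at the transition state, 20% on average (under 40% early, over 60% late), the transition state is early; the per cent of the stretch says where it lies on the way, which is another measure.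

How high is the climb? The calculation gives an 11.3 kcal/mol barrier in electronic energy above the complex of the two partners at B3LYP-D3(BJ)/def2-SVP in the gas phase. Right beside it stands a 12.8 kcal/mol barrier in electronic energy above the complex of the two partners at ωB97M-V/def2-TZVP//B3LYP-D3(BJ)/def2-SVP in the gas phase.

Do C4-C3 and C5-C9 change together, or one after the other? Along the path C5-C9 and C4-C3 change together. Along the path the bonds change in one stage.

I stay with C4-C3 and C5-C9 for the next point: at 77% of the stretch of the path in which the bonds change the electronic energy at B3LYP-D3(BJ)/def2-SVP in the gas phase is 39.2 kcal/mol below the complex of the two partners, with C4-C3 at 1.85 Å (bond order 0.87), C5-C9 at 1.87 Å (0.84). The point at 77% of that stretch is not the path's end: its energy stands 48.8 kcal/mol above the minimum at the product end of the path. The step as a whole has a reaction energy of -88.0 kcal/mol in electronic energy between the minima at the two ends of the path at B3LYP-D3(BJ)/def2-SVP in the gas phase.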